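Notes on the fork. The same two starting structures, the diazo compound `C[CH:1]=[N+:3]=[N-:8]` and the alkyne `CN(C)C(=O)C[C:7]#[CH:2]`, can join in two ways, and what differs is which alkyne carbon meets which end of the diazo unit. Labels to keep straight: C1 is the diazo carbon, carrying a methyl and a hydrogen; N3 is the central nitrogen and N8 the terminal one. C7 is the alkyne carbon with the methylene that leads to the dimethylamide group, and C2 is the alkyne carbon with a hydrogen.

The substituted carbon at carbon path is drawn `C[CH:1]=[N+:3]=[N-:8].CN(C)C(=O)C[C:7]#[CH:2]>>CN(C)C(=O)C[C:7]1=[CH:2][N:8]=[N:3][C@H:1]1C`. Here C1-C7 forms and N8-C2 forms. The substituted carbon at nitrogen path is drawn `C[CH:1]=[N+:3]=[N-:8].CN(C)C(=O)C[C:7]#[CH:2]>>CN(C)C(=O)C[C:7]1=[CH:2][C@@H:1](C)[N:3]=[N:8]1`. Here C1-C2 forms and N8-C7 forms. Either way the product holds a ring of five atoms: C1, N3, N8 and the two alkyne carbons. In both products C1-N3 drops to a single bond, and C2-C7 drops from a triple to a double bond. The ring carbon with the dimethylamide side chain stands next to C1 in one product and next to N8 in the other.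

Open questions for later me. How long are the new bonds at each saddle point, and how far have they come? How high is each barrier? Do the two ring products differ in energy?

A note on terms: by bond order is meant the Wiberg bond order in the IAO basis, at B3LYP-D3(BJ)/def2-SVP.

Start with the substituted carbon at carbon path, where the reacting atoms form a ring of five atoms at the transition state. The optimised structure has lengths of 2.27 Å for C1-C7 and 2.31 Å for N8-C2 at the transition state of the substituted carbon at carbon path. How far have these two bonds come? C1-C7 has made 29% of its change in bond order, and N8-C2 has made 24% of its change in bond order.

Now the substituted carbon at nitrogen path, again with a ring of five reacting atoms at its transition state. This saddle point shows lengths of 2.24 Å for C1-C2 and 2.39 Å for N8-C7 at the transition state of the substituted carbon at nitrogen path. And the progress of its two bonds? C1-C2 has made 29% of its change in bond order, and N8-C7 has made 20% of its change in bond order.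

Next, the energies. Unless something else is named, barriers are counted from the separated molecules and given in electronic energy, in the gas phase, at ωB97M-V/def2-TZVP//B3LYP-D3(BJ)/def2-SVP.

Setting the two saddle points side by side, from the substituted carbon at carbon path to the substituted carbon at nitrogen path the barrier in electronic energy above the separated molecules at ωB97M-V/def2-TZVP//B3LYP-D3(BJ)/def2-SVP in the gas phase goes up by 1.9 kcal/mol, from 12.0 kcal/mol to 13.9 kcal/mol. The substituted carbon at carbon path is favoured over the substituted carbon at nitrogen path, of the paths computed.

Where does each saddle point sit along its path? In the calculation, the transition state is early in both paths.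

Then the two ring products, the last of the open questions. Computed from the relaxed structures, the reaction energy in electronic energy between the separate, relaxed molecules of the two sides at ωB97M-V/def2-TZVP//B3LYP-D3(BJ)/def2-SVP in the gas phase on the substituted carbon at carbon path, -60.2 kcal/mol, and that on the substituted carbon at nitrogen path, -60.4 kcal/mol, are about the same.

And the two barriers with the method of the geometry step? The barrier in electronic energy above the separated molecules at B3LYP-D3(BJ)/def2-SVP in the gas phase on the substituted carbon at carbon path, 8.0 kcal/mol, is lower than that on the substituted carbon at nitrogen path, 10.8 kcal/mol.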